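What happens in this step, atom by atom, and how far does its barrier shift between two kinds of calculation?

Read off the groups at the reacting atoms in `C[CH:2]=[C:7]=O.COC(=O)OC[CH:4]=[O:9]>>COC(=O)OC[C@@H:4]1[C@@H:2](C)[C:7](=O)[O:9]1`: a methyl group sits on C2, and a methylene carbon bearing the oxygen of a methyl carbonate group sits on C4.

As drawn, from left to right, this step is a [2+2] cycloaddition of a ketene with a carbonyl compound to a beta-lactone.

Take the left-hand molecule, `C[CH:2]=[C:7]=O`. C2 carries the methyl group and one hydrogen and is doubly bonded to C7. C7 has no hydrogen: it holds C2 by one double bond and an unlabelled oxygen by another. The right-hand molecule, `COC(=O)OC[CH:4]=[O:9]`, is an aldehyde. C4 carries one hydrogen, is doubly bonded to O9, and is attached to the methylene carbon. Between C4 and the carbonyl carbon of the carbonate lie that methylene carbon and one oxygen.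

Four atoms take part in the change: C2, C7, C4 and O9. Two bonds form. C2-C4 joins the carbon with the methyl group to the aldehyde carbon, and C7-O9 joins the ketene's carbonyl carbon to the aldehyde oxygen. C2-C7 drops to a single bond, and C4-O9 drops to a single bond. The unlabelled oxygen stays doubly bonded to C7, and the carbonate chain stays as drawn.

The product, `COC(=O)OC[C@@H:4]1[C@@H:2](C)[C:7](=O)[O:9]1`, has a new four-membered ring of C2, C7, O9 and C4. C2 now bears the methyl group, a hydrogen, C4 and C7, and C4 bears a hydrogen, the methylene carbon, C2 and O9.

Barriers from the separated molecules, in electronic energy, in the gas phase, on geometries optimised at B3LYP-D3(BJ)/def2-SVP. This step's barrier reads 22.8 kcal/mol at M06-2X/def2-TZVP and 21.5 kcal/mol at ωB97M-V/def2-TZVP, a move by -1.3 kcal/mol. For that change the class's median is -0.9 kcal/mol over 357 steps computed alike; eight of ten lie between -1.3 kcal/mol and 0.0 kcal/mol; this step lies at the lower edge of that span. What to allow for on a next step of this class computed alike: 0.9 kcal/mol around the barrier at M06-2X/def2-TZVP with the class's median added, as in eight of ten or more of these steps. For this step too the sum came within the allowance: 21.9 kcal/mol, 0.4 kcal/mol from its barrier at ωB97M-V/def2-TZVP.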